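What leaves this bicyclic compound, and which ring stays behind?

Start with the groups beside the reacting atoms in `CO[C@H]1[C@H](C=O)[C@@H:3]2[CH:9]=[N:1][C@H:6]1[N:5]=[N:8]2>>CO[C@H]1[C@H](C=O)[CH:3]=[CH:9][N:1]=[CH:6]1.[N:8]#[N:5]`: C3 and C6 each carry one hydrogen, C3 has the ring carbon bearing the formyl group as its neighbour, and C6 has the ring carbon bearing the methoxy group as its neighbour. The step drawn here, read from left to right, is a retro-Diels-Alder loss of dinitrogen from the bicyclic adduct of an azine and an alkene.

The reactant `CO[C@@H]1[C@H:6]2[N:1]=[CH:9][C@H:3]([N:8]=[N:5]2)[C@H]1C=O` is a bicycle with C3 and C6 as bridgeheads, joined by three bridges of two atoms each. One bridge is N8 and N5, doubly bonded to each other; a second is C9 and N1, also doubly bonded, where C9 carries one hydrogen and N1 carries none; the third is the pair of ring carbons bearing the methoxy and formyl groups. C9 stands on C3 and N1 on C6, while N8 stands on C3 and N5 on C6. On the product side stand two molecules: `CO[C@@H]1[CH:6]=[N:1][CH:9]=[CH:3][C@H]1C=O` is a single six-membered ring with one nitrogen, N1, in it, and `[N:8]#[N:5]` is dinitrogen, made of N8 and N5. C3-N8 and N5-C6 break, and no pair of atoms unbonded in the reactant becomes bonded. N8-N5 becomes the triple bond of dinitrogen. C3-C9 rises to a double bond, C6-N1 rises to a double bond, and N1-C9 drops to a single bond.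

By reaction energy is meant the difference between the separate, relaxed molecules of the two sides; electronic energies in the gas phase are used throughout; both levels are run on one set of geometries, from B3LYP-D3(BJ)/def2-SVP. This step's reaction energy is -29.6 kcal/mol at B3LYP-D3(BJ)/def2-SVP and -34.9 kcal/mol at B3LYP-D3(BJ)/def2-TZVP: a shift of -5.3 kcal/mol. For this class (538 counted steps), the median shift is -5.9 kcal/mol and eight of ten fall between -6.4 kcal/mol and -5.3 kcal/mol; this step, one of those counted, lies at the upper end of that span. As to a further step of the class, take 5.9 kcal/mol off the value at B3LYP-D3(BJ)/def2-SVP, and the result estimates its reaction energy at B3LYP-D3(BJ)/def2-TZVP; the margin is 0.6 kcal/mol (how far the span above reaches from its median); it is the shift's spread that the margin measures: how near either level comes to the true value is another matter. Applied to this step, the rule turns -29.6 kcal/mol into -35.5 kcal/mol (less 5.9 kcal/mol); the value computed at B3LYP-D3(BJ)/def2-TZVP is -34.9 kcal/mol, a gap of 0.6 kcal/mol, inside the margin.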